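`CC[N:5]=[N+:1]=[N-:2].c1ccc(C[C:6]#[CH:7])nc1`

An ethyl group sits on N5 of the azide `CC[N:5]=[N+:1]=[N-:2]`, at one end of the chain N5, N1, N2; N2 at the other end carries no substituent. In the alkyne `c1ccc(C[C:6]#[CH:7])nc1`, C7 is the terminal carbon and carries a hydrogen, while C6 carries a methylene group that links it to a pyridine ring, at the ring carbon beside the ring nitrogen. The product is `CC[n:5]1[n:1][n:2][cH:7][c:6]1Cc1ccccn1`. The step drawn here, read from left to right, is a 1,3-dipolar cycloaddition of an azide to an alkyne.

Which bonds are new? Two bonds form: N5-C6 joins the ethyl-bearing end of the azide to the carbon with the methylene group, and N2-C7 joins the unsubstituted end to the terminal carbon.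

What becomes of the bonds between the reacting atoms of each molecule? C6-C7 is drawn triple in the alkyne and as a ring bond in the product. N5-N1 and N1-N2 are drawn double in the azide and as ring bonds in the product. The azide has a formal plus charge on N1 and a formal minus charge on N2; the product is drawn with no formal charges.

What do the reacting atoms form at the saddle point? There N5, N1, N2, C7 and C6 form a ring of five atoms.

The geometries are those optimised in the gas phase, and a solvent model enters by single-point energies on them; as its zero a barrier has the separated molecules; every barrier here is an electronic energy at B3LYP-D3(BJ)/def2-SVP. In the gas phase this step's barrier is 10.9 kcal/mol; in a conductor-like polarizable continuum model of acetonitrile it is 13.1 kcal/mol; the shift with the change of medium is +2.2 kcal/mol. Among the steps counted for the class, 486 in all, the median of the shifts is +2.0 kcal/mol, and +1.0 kcal/mol to +3.1 kcal/mol is the span of eight in ten; this step, itself counted, lies within that span. For a further step that belongs to this class, the estimate of the barrier in the conductor-like model of acetonitrile is the value in the gas phase plus 2.0 kcal/mol; the margin that goes with the estimate is 1.1 kcal/mol (so far does the span reach from its median); that margin is on the change of medium alone; more than half of the median shift is margin here (1.1 kcal/mol of 2.0 kcal/mol): the direction carries to a further step, the size much less so. Carried out on this step, the rule gives 10.9 kcal/mol plus 2.0 kcal/mol, that is 12.9 kcal/mol, while the conductor-like model of acetonitrile gives 13.1 kcal/mol; the two lie 0.2 kcal/mol apart, inside the margin; with nothing added the gap would be 2.2 kcal/mol.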